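To the forecaster, the first thing to catch the eye would be a three-membered peroxide ring and a pyridine nitrogen. Here is the step as drawn on our board: `Fc1c(F)c(F)c(-c2cc[n:4]cc2)c(F)c1F.[CH2:1]1[O:2][O:8]1>>Fc1c(F)c(F)c(-c2cc[n+:4]([O-:2])cc2)c(F)c1F.[CH2:1]=[O:8]`. As drawn, from left to right, this step is an oxidation of a pyridine at nitrogen to its N-oxide by a dioxirane. Partner A is `Fc1c(F)c(F)c(-c2cc[n:4]cc2)c(F)c1F`, which bears N4, and partner B is `[CH2:1]1[O:2][O:8]1`, which bears C1, O2 and O8. Let us read the drawing together. On the right-hand side, N4 carries O2 in `[O-:2][n+:4]1ccc(-c2c(F)c(F)c(F)c(F)c2F)cc1`, and O8 stays on C1 in `[CH2:1]=[O:8]`. One bond forms and two break: N4-O2 forms, O2-O8 breaks and O2-C1 breaks. O8-C1 rises to a double bond.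

Now we follow the forecaster's reasoning. The forecaster pictured N4 attacking O2 with its lone pair along the oxygen-oxygen axis. The forecaster reasoned that the weak O2-O8 bond should stretch first. The forecaster reasoned that O2-C1 should stay close to its starting length until past the saddle point. The forecaster guessed a value for each of these two breaking bonds at the saddle point. The forecaster reasoned that the unsubstituted ring should be a reactive oxidant. The forecaster reasoned that the fluorinated ring should make N4 a poorer nucleophile and raise the barrier somewhat. The forecaster judged that a pyridine nitrogen should still be a good nucleophile toward peroxides. The forecaster guessed a barrier above the complex of the two partners from these thoughts. The forecaster concluded that the transition state should be early, with N4-O2 still long and one breaking bond essentially intact.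

Now we open the calculation. The saddle point carries a single imaginary frequency of 479i cm-1, and the path has a single stage. We take the peroxide bond to begin with, which runs from an O2-O8 distance of 1.49 Å at the reactant end of the path to an O2-O8 distance of 1.95 Å at the transition state. The forecast of 1.95 Å for O2-O8 proved exactly right, which counts as a hit. The breaking carbon-oxygen bond runs from an O2-C1 distance of 1.38 Å at the reactant end of the path to an O2-C1 distance of 1.46 Å at the transition state. The forecast of 1.45 Å for O2-C1 proved 0.01 Å too short, which counts as a hit. On the forming side, the saddle point has an N4-O2 distance of 1.77 Å, and the path ends with an N4-O2 distance of 1.27 Å at the product end of the path.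

How high is this saddle point? Energies are given in electronic energy at B3LYP-D3(BJ)/def2-SVP in the gas phase and a barrier is counted from the complex of the two partners, unless something else is named. We try other functionals on the same structures, and one gives a barrier of 26.5 kcal/mol above the complex of the two partners, in electronic energy at ωB97M-V/def2-TZVP//B3LYP-D3(BJ)/def2-SVP in the gas phase. A second gives a barrier of 24.8 kcal/mol above the complex of the two partners, in electronic energy at ωB97X-D/def2-TZVP//B3LYP-D3(BJ)/def2-SVP in the gas phase. The functional of the geometries gives a barrier of 17.6 kcal/mol above the complex of the two partners, in electronic energy at B3LYP-D3(BJ)/def2-SVP in the gas phase. The blind forecast of 11.0 kcal/mol for the barrier in electronic energy above the complex of the two partners at B3LYP-D3(BJ)/def2-SVP in the gas phase proved 6.6 kcal/mol too low. For the whole step, the calculation has a reaction energy of -36.8 kcal/mol between the minima at the two ends of the path, in electronic energy at B3LYP-D3(BJ)/def2-SVP in the gas phase.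

What does reaching the saddle point ask of each partner? The electronic distortion energy of partner B at B3LYP-D3(BJ)/def2-SVP in the gas phase, 33.3 kcal/mol, is larger than that of partner A, 1.5 kcal/mol. Against that stands an electronic interaction energy of -23.5 kcal/mol between the two distorted partners at the transition state at B3LYP-D3(BJ)/def2-SVP in the gas phase.

Where has the charge gone by this point? Charges are IAO charges and bond orders are Wiberg bond orders in the IAO basis. Partner A has given up 0.48 e of charge at the transition state, and partner B has taken up 0.48 e of charge at the transition state. On the nitrogen we find a passage from a charge of -0.28 e on N4 at the reactant end of the path to a charge of 0.00 e on N4 at the transition state. On the oxygen that stays with the carbon we find a passage from a charge of -0.23 e on O8 at the reactant end of the path to a charge of -0.48 e on O8 at the transition state. Among the frontier orbitals, the gap from the HOMO of partner A to the LUMO of partner B at B3LYP-D3(BJ)/def2-SVP, 6.5 eV, is larger than the gap from the HOMO of partner B to the LUMO of partner A at B3LYP-D3(BJ)/def2-SVP, 5.7 eV.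

That leaves the look of the transition state, so we write the bonds up one by one. The optimised structure has N4-O2 with a bond order of 0.52 at the transition state, O2-O8 with a bond order of 0.44 and O2-C1 with a bond order of 0.83. N4-O2 has made 40% of its change in bond order. O2-O8 has made 56% of its change in bond order. O2-C1 has made 14% of its change in bond order. Along the path O2-O8 changes before O2-C1. The three forming and breaking bonds have made 37% of their change in bond order on average at the transition state. The blind forecast that the transition state would be early holds: the saddle point is early. On the same geometries the more reliable ωB97M-V/def2-TZVP gives this step a reaction energy of -28.8 kcal/mol.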